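What do the atoms of this nitrone and this imine do when the two combine, and what barrier does the step have?

Start with the groups around the reacting atoms: `C/[N+:4]([O-:2])=[CH:6]/C#N.C/[CH:5]=[N:1]/C>>C[N:4]1[O:2][N:1](C)[C@@H:5](C)[C@@H:6]1C#N`. On the nitrone, N4 carries a methyl group and O2, with a formal plus charge on N4 and a formal minus charge on O2. C6, doubly bonded to N4, carries a hydrogen and a cyano group. On the imine, C5 carries a hydrogen and a methyl group, and N1, doubly bonded to C5, carries a methyl group of its own.

As drawn, from left to right, this step is a 1,3-dipolar cycloaddition of a nitrone to an imine. This way round is one of two ways in which these two partners could add; calculation alone does not settle which way such partners take in an experiment.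

Two bonds form: C6-C5 links the carbon of the nitrone to the carbon of the imine, and O2-N1 links the oxygen of the nitrone to the nitrogen of the imine. C6-N4 drops to a single bond, and C5-N1 drops to a single bond. The formal charges on N4 and O2 are gone in the product, a ring of five atoms: N4, O2, N1, C5 and C6. The transition state here is the endo one, with the methyl group on C5 on the side of N4.

No structure was relaxed in a solvent model: each such model acts on the gas-phase geometries as they are; every barrier here is an electronic energy at B3LYP-D3(BJ)/def2-SVP; every barrier is taken from the separated molecules. For this step the calculation gives a barrier of 22.2 kcal/mol in the gas phase and of 23.8 kcal/mol in a conductor-like polarizable continuum model of toluene, and the shift is +1.6 kcal/mol. With 63 steps of this class counted, a median shift of +1.9 kcal/mol is found, and a span of +1.2 kcal/mol to +2.5 kcal/mol for eight of ten; this step, itself not counted, lies within that span; most steps with a note of their own were left out of such counts, and so was this one. For a further step that belongs to this class, the class's rule gives that step's barrier in the conductor-like model of toluene as the one in the gas phase plus 1.9 kcal/mol, the margin being 0.7 kcal/mol, the span's greatest distance from the median; what the margin covers is the shift's spread among the counted steps, not a model's error. On the present step 22.2 kcal/mol plus 1.9 kcal/mol comes out at 24.1 kcal/mol; in the conductor-like model of toluene the calculation finds 23.8 kcal/mol, so that 0.3 kcal/mol lies between the two, inside the margin; had nothing been added, 1.6 kcal/mol would lie between the two.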